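`NC(=O)[CH:10]=[CH2:6].Clc1ccc([C:7](=[O:5])[O:4][OH:3])cc1>>NC(=O)[C@@H:10]1[CH2:6][O:3]1.Clc1ccc([C:7]([OH:5])=[O:4])cc1`

`NC(=O)[CH:10]=[CH2:6].C1CC1[C:7](=[O:5])[O:4][OH:3]>>NC(=O)[C@@H:10]1[CH2:6][O:3]1.C1CC1[C:7]([OH:5])=[O:4]`

The pair shown is made of two reactions of a single class: from left to right as drawn, an epoxidation of an alkene by a peracid (the Prilezhaev reaction) each time.

The 4-chlorophenyl member and the cyclopropyl member have the same alkene on the left-hand side, in which C6 and C10 are joined by a double bond and C10 bears an amide group, and the same epoxide on the right-hand side. The partner of the alkene on the left-hand side is in each case a peracid: C7 carries O5 by a double bond and O4 by a single bond, and O4 is bonded to O3, which bears H3. The partner of the epoxide on the right-hand side is in each case a carboxylic acid, in which C7 carries O4 by a double bond and O5, now bearing the former H3, by a single bond. The right-hand side has three bonds that the left-hand side lacks: C6-O3 and C10-O3, which close the epoxide, and H3-O5. Gone are O3-H3 and O3-O4. C6-C10 drops to a single bond, O4-C7 rises to a double bond, and C7-O5 drops to a single bond. The one group that is changed stands on C7, on both sides of the reaction: a 4-chlorophenyl group in the 4-chlorophenyl member, a cyclopropyl group in the cyclopropyl member. It is thus attached to an atom whose bonds to O4 and O5 change, and it lies further off from O3, C6 and C10.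

Either member's reaction energy is a difference between the separate, relaxed molecules of the two sides: right-hand side less left-hand side; the four reaction energies are electronic energies, computed at B3LYP-D3(BJ)/def2-SVP; in the solvent model no structure is relaxed again: reactants and products stand as optimised in the gas phase; which member has the lower, that is the more negative, reaction energy is said only for differences above 1.0 kcal/mol.

The 4-chlorophenyl member's reaction energy in the gas phase amounts to -49.1 kcal/mol, the cyclopropyl member's to -48.1 kcal/mol, 1.0 kcal/mol from each other: no lower member is named.

For the reaction energy in a conductor-like polarizable continuum model of acetonitrile the calculation returns -50.0 kcal/mol for the 4-chlorophenyl member and -48.8 kcal/mol for the cyclopropyl member; the 4-chlorophenyl member's reaction energy is the lower of the two, by 1.2 kcal/mol.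

Subtracting the 4-chlorophenyl member's reaction energy from the cyclopropyl member's gives the energy of a formal exchange: the cyclopropyl member's reaction forwards, the 4-chlorophenyl member's backwards.

The 4-chlorophenyl member's reaction energy shifts by -0.9 kcal/mol between the gas phase and the conductor-like model of acetonitrile; the cyclopropyl member's shifts by -0.7 kcal/mol; the difference reads +1.0 kcal/mol in the gas phase and +1.2 kcal/mol in the conductor-like model of acetonitrile and so changes by 0.2 kcal/mol.

The count for this class covers 570 pairs built from 412 reactions: the median shift of a reaction energy is 2.7 kcal/mol in size, the median change of a difference 0.3 kcal/mol; eight in ten differences change by 0.8 kcal/mol or less; of 314 pairs with a lower member in the gas phase, that member is still the lower in the conductor-like model of acetonitrile in 288, the other one in none, and the call is too close in 26; this pair was itself counted.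

In the case of one more pair from this class, the difference in the conductor-like model of acetonitrile can be put equal to the one in the gas phase, a rule that is off by 0.8 kcal/mol or less eight times out of ten; in 288 of the 314 ranked pairs the lower member stays the same; the 0.3 kcal/mol of a difference compares with 2.7 kcal/mol for a reaction energy on its own: at least double; what is measured is the change of medium, not the error of the continuum model.

In this pair the difference changes by 0.2 kcal/mol, within the rule's 0.8 kcal/mol; the call is too close in the gas phase; in the conductor-like model of acetonitrile the lower reaction energy belongs to the 4-chlorophenyl member.

How often such an estimate holds was counted on some computed cases of the class; for further cases it may hold less often.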